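`N#[C:9]/[NH+:5]=[C-:4]\[CH:2]=[C:8]=[NH:1]`

One bond has to be made and one has to be broken: C8-C9 forms and N5-C9 breaks. The reactant `N#[C:9]/[NH+:5]=[C-:4]\[CH:2]=[C:8]=[NH:1]` carries its cyano group, through C9, on the positively charged N5. N5 is joined to the negatively charged C4, C4 to C2, C2 to C8, and C8 ends the chain in a double bond to N1. In the product `[H]/[N:1]=[C:8](\[C:9]#N)[CH:2]=[C:4]=[NH:5]` the cyano group stands on C8 and both formal charges are gone. The step is thus the transfer of an intact cyano group from one end of a four-atom chain to the other, N5 to C8. The drawn bonds along the chain change with it. C2-C4 rises to a double bond, while C8-C2 drops to a single bond. N1 stays doubly bonded to C8 in the drawing, and N5 stays doubly bonded to C4, so the cumulated unit that began at C2, C8 and N1 ends at C2, C4 and N5. At the saddle point, C9 has to be in reach of both N5 and C8, and the reacting atoms N5, C4, C2, C8 and C9 close a five-membered ring; N1 lies outside that ring, and with it the changing bond C8-N1. The saddle point and the minima on both sides of it were optimised at B3LYP-D3(BJ)/def2-SVP in the gas phase. Two questions are open. How high is the barrier to this transfer, and what does the removal of the two formal charges give back? As a convention, what follows is electronic energy at B3LYP-D3(BJ)/def2-SVP in the gas phase wherever nothing else is named, with each barrier counted from the minimum at the reactant end of the path. For the transfer itself the optimised structures yield a barrier in electronic energy above the minimum at the reactant end of the path at B3LYP-D3(BJ)/def2-SVP in the gas phase that comes to 23.2 kcal/mol. Between reactant and product there is a -42.4 kcal/mol reaction energy in electronic energy between the minima at the two ends of the path at B3LYP-D3(BJ)/def2-SVP in the gas phase. What do the other two levels make of the same stationary points? The next single points give a barrier in electronic energy above the minimum at the reactant end of the path at M06-2X/def2-TZVP//B3LYP-D3(BJ)/def2-SVP in the gas phase that comes to 31.5 kcal/mol, and going from B3LYP-D3(BJ)/def2-SVP to M06-2X/def2-TZVP//B3LYP-D3(BJ)/def2-SVP, in electronic energy in the gas phase, raises the barrier, counted from the minimum at the reactant end of the path, by 8.3 kcal/mol. The accompanying value for the whole step is a -42.6 kcal/mol reaction energy in electronic energy between the minima at the two ends of the path at M06-2X/def2-TZVP//B3LYP-D3(BJ)/def2-SVP in the gas phase. The remaining single points lead to a barrier in electronic energy above the minimum at the reactant end of the path at ωB97M-V/def2-TZVP//B3LYP-D3(BJ)/def2-SVP in the gas phase that comes to 30.6 kcal/mol, along with a -43.0 kcal/mol reaction energy in electronic energy between the minima at the two ends of the path at ωB97M-V/def2-TZVP//B3LYP-D3(BJ)/def2-SVP in the gas phase. Against the level of the geometry, going from B3LYP-D3(BJ)/def2-SVP to ωB97M-V/def2-TZVP//B3LYP-D3(BJ)/def2-SVP, in electronic energy in the gas phase, raises the barrier, counted from the minimum at the reactant end of the path, by 7.3 kcal/mol.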